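A: The forecaster's first thought was that everything should happen in one move. It pictured the hydroxyl hydrogen of the hydroxylamine swinging over to the diol carbon while the carbon-carbon bond lets go.

B: Let me have the structure before we go on.

A: The reactant is `N[CH:5]([NH:8][OH:9])[CH:1](O)O`. C1 carries the two hydroxyl groups. C5 carries the amino group and N8, and N8 carries O9 with H9 on it. The products are `OCO` and `[NH2+]=CN[O-]`.

B: So C1-C5 breaks, O9-H9 breaks and C1-H9 forms. One product is drawn with a positive nitrogen and a negative oxygen. What did the forecaster make of that?

A: The forecaster reasoned that the hydrogen would have to travel through a tight cyclic arrangement. It reasoned that the carbon-carbon single bond should have no particular weakness. It also thought that separating charge in the products should cost energy. The forecaster thought the amino group on C5 might help by steadying a developing positive centre. All in all it expected a hard climb.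

B: And the geometry at the top?

A: The forecaster argued that a step ending in charge-separated products should have a transition state that looks like those products. It expected C1-C5 to be well stretched and O9-H9 to be substantially broken, so it guessed a late transition state.

B: Good. Now the optimised saddle point. Start with the carbon-carbon bond.

A: The starting minimum has C1-C5 at 1.55 Å at the reactant end of the path. At the top the same bond appears as C1-C5 at 2.41 Å at the transition state. On that distance, the forecast of 2.15 Å for C1-C5 was 0.26 Å too short.

B: And the bond from oxygen to hydrogen?

A: The calculation starts from O9-H9 at 0.98 Å at the reactant end of the path and arrives at O9-H9 at 1.11 Å at the transition state. The forecast of 1.25 Å for O9-H9 was 0.14 Å too long, which counts as a hit.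

B: Where is H9 relative to its new carbon?

A: The saddle point shows C1-H9 at 1.59 Å, and the finished bond is C1-H9 at 1.10 Å at the product end of the path.

B: Lengths are one measure. How far have the bonds come in terms of bond order?

A: A convention comes with that: the charges are IAO charges and the bond orders are of Wiberg's kind, in the IAO basis, at B3LYP-D3(BJ)/def2-SVP. By that measure, C1-C5 has covered 69% of the way to its product bond order at the transition state. For the hydrogen's old bond, O9-H9 has covered 30% of the way to its product bond order, and for its new one, C1-H9 has covered 35% of the way to its product bond order.

B: Do the two bonds to hydrogen move as a pair?

A: Yes, along the path C1-H9 and O9-H9 change together, and the path has a single stage.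

B: What of the three as a whole?

A: On average the three forming and breaking bonds stand at 45% of their change in bond order at the transition state. Concerning the position of the saddle point, the blind forecast that the transition state would be late does not hold: this is a central transition state.

B: Does C1 show anything in its charge?

A: The computed structures have C1 with a charge of 0.24 e at the reactant end of the path and C1 with a charge of 0.00 e at the transition state.

B: Then the energies. How are they counted?

A: Throughout, barriers are counted from the minimum at the reactant end of the path; unless something else is named they are given in electronic energy, in the gas phase, at M06-2X/def2-TZVP//B3LYP-D3(BJ)/def2-SVP. The two ends of the path are separated by a reaction energy in electronic energy between the minima at the two ends of the path at M06-2X/def2-TZVP//B3LYP-D3(BJ)/def2-SVP in the gas phase that comes to 11.8 kcal/mol.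

B: How high is the barrier, and do the functionals differ on it?

A: One single-point check yields a barrier in electronic energy above the minimum at the reactant end of the path at ωB97M-V/def2-TZVP//B3LYP-D3(BJ)/def2-SVP in the gas phase that comes to 60.7 kcal/mol. The reference value is a barrier in electronic energy above the minimum at the reactant end of the path at M06-2X/def2-TZVP//B3LYP-D3(BJ)/def2-SVP in the gas phase that comes to 61.4 kcal/mol.

B: And set against that height?

A: The blind forecast of 48.0 kcal/mol for the barrier in electronic energy above the minimum at the reactant end of the path at M06-2X/def2-TZVP//B3LYP-D3(BJ)/def2-SVP in the gas phase was 13.4 kcal/mol too low.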